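`COB(OC)[C@@H]1[C@@H](C)[C@H:7]2[CH:6]=[CH:9][C@@H:4]1[C:1](=O)[O:8]2`

C4 and C7 are the two bridgehead carbons of the bicyclic lactone. C4 carries the carbonyl carbon C1, and C7 carries the ring oxygen O8, which closes the bridge back to C1. C9 and C6 join the same two bridgeheads through their double bond. On the third bridge, the carbon next to C4 bears the boronate ester group and the carbon next to C7 bears a methyl group. The step as drawn is `COB(OC)[C@@H]1[C@@H](C)[C@H:7]2[CH:6]=[CH:9][C@@H:4]1[C:1](=O)[O:8]2>>O=[C:1]=[O:8].COB(OC)[C@@H]1[C@@H](C)[CH:7]=[CH:6][CH:9]=[CH:4]1`.

As drawn, from left to right, this step is a retro-Diels-Alder loss of carbon dioxide from the bicyclic adduct of a 2-pyrone and an alkene.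

C4-C1 and C7-O8 break, and O8-C1 rises to a double bond in the departing carbon dioxide. In the ring, C4-C9 and C6-C7 rise to double bonds, while C9-C6 drops to a single bond.

From these structures one would expect both sigma bonds to break in one concerted event. The forecaster reasoned that the methyl and boronate ester groups stood outside the breaking framework, and it thought that they should lower the barrier slightly. The forecaster reasoned that the stability of the extruded carbon dioxide and the new conjugated diene should drive the step. A clearly downhill step was expected, though not a huge one, since two strong sigma bonds would be traded for pi bonds.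

In what follows, energies are given in electronic energy at ωB97M-V/def2-TZVP//B3LYP-D3(BJ)/def2-SVP in the gas phase, unless something else is named, and a barrier is counted from the reactant at its lowest located minimum. The calculation arrives at a 38.1 kcal/mol barrier in electronic energy above the reactant at its lowest located minimum at ωB97M-V/def2-TZVP//B3LYP-D3(BJ)/def2-SVP in the gas phase. The blind forecast of 31.0 kcal/mol for the barrier in electronic energy above the reactant at its lowest located minimum at ωB97M-V/def2-TZVP//B3LYP-D3(BJ)/def2-SVP in the gas phase came out 7.1 kcal/mol too low.

Zero-point energy is the first term to enter, and the saddle point then stands at a 35.6 kcal/mol barrier in electronic energy with zero-point energy above the reactant at its lowest located minimum at ωB97M-V/def2-TZVP//B3LYP-D3(BJ)/def2-SVP in the gas phase. Going from electronic energy to electronic energy with zero-point energy at B3LYP-D3(BJ)/def2-SVP in the gas phase lowers the barrier, counted from the reactant at its lowest located minimum, by 2.5 kcal/mol. Enthalpy comes next, with a 35.9 kcal/mol barrier in enthalpy above the reactant at its lowest located minimum at ωB97M-V/def2-TZVP//B3LYP-D3(BJ)/def2-SVP in the gas phase. Going from electronic energy to enthalpy at B3LYP-D3(BJ)/def2-SVP in the gas phase lowers the barrier, counted from the reactant at its lowest located minimum, by 2.2 kcal/mol.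

The free energy of activation is the difference in Gibbs free energy between the transition state and the reactant, the quantity that enters the rate expression of transition-state theory.

For this step the value is a 35.3 kcal/mol barrier in free energy (harmonic, 1 atm) above the reactant at its lowest located minimum at ωB97M-V/def2-TZVP//B3LYP-D3(BJ)/def2-SVP in the gas phase. Going from electronic energy to free energy (harmonic, 1 atm) at B3LYP-D3(BJ)/def2-SVP in the gas phase lowers the barrier, counted from the reactant at its lowest located minimum, by 2.8 kcal/mol. The Grimme treatment of the low modes gives a 35.2 kcal/mol barrier in free energy (low modes after Grimme, 1 atm) above the reactant at its lowest located minimum at ωB97M-V/def2-TZVP//B3LYP-D3(BJ)/def2-SVP in the gas phase. The other standard state appears in a 35.3 kcal/mol barrier in free energy (harmonic, 1 M) above the reactant at its lowest located minimum at ωB97M-V/def2-TZVP//B3LYP-D3(BJ)/def2-SVP in the gas phase and in a 35.2 kcal/mol barrier in free energy (low modes after Grimme, 1 M) above the reactant at its lowest located minimum at ωB97M-V/def2-TZVP//B3LYP-D3(BJ)/def2-SVP in the gas phase.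

The count can also start from the end of the path itself, which gives a 38.1 kcal/mol barrier in electronic energy above the minimum at the reactant end of the path at ωB97M-V/def2-TZVP//B3LYP-D3(BJ)/def2-SVP in the gas phase.

The step leads on to its products. The path closes with a -5.6 kcal/mol reaction energy in electronic energy between the minima at the two ends of the path at ωB97M-V/def2-TZVP//B3LYP-D3(BJ)/def2-SVP in the gas phase. The geometry method gives a -8.7 kcal/mol reaction energy in electronic energy between the minima at the two ends of the path at B3LYP-D3(BJ)/def2-SVP in the gas phase. The relaxed products show a -0.8 kcal/mol reaction energy in electronic energy between the separate, relaxed molecules of the two sides at ωB97M-V/def2-TZVP//B3LYP-D3(BJ)/def2-SVP in the gas phase. The blind forecast of -15.0 kcal/mol for the reaction energy in electronic energy between the separate, relaxed molecules of the two sides at ωB97M-V/def2-TZVP//B3LYP-D3(BJ)/def2-SVP in the gas phase came out 14.2 kcal/mol too low.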